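`C[C-:6]=[N+:1]=[CH:9][N:5]=[C:2]=N`

The one bond that has to be made is C2-C6; no bond has to be broken outright. In the open chain `C[C-:6]=[N+:1]=[CH:9][N:5]=[C:2]=N`, C6 bears the formal negative charge and a methyl group, and it is joined to N1, which bears the formal positive charge. From N1 the chain runs through C9 and N5 to C2, and C2 carries the terminal nitrogen.

What goes with the new bond? In the drawn structures C2-N5 drops to a single bond, C9-N5 rises to a double bond, and C9-N1 drops to a single bond. The product `[H]/N=[C:2]1/[C:6](C)=[N:1][CH:9]=[N:5]1` is a ring of five atoms that keeps the methyl group on C6 and an imine nitrogen outside the ring on C2.

What does the saddle point look like? There the reacting atoms C6, N1, C9, N5 and C2 form a ring of five atoms.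

Where were the structures found, and how are the energies counted? For what comes next, the level is B3LYP-D3(BJ)/def2-SVP in the gas phase and the energies are given in electronic energy, unless something else is named; a barrier is counted from the minimum at the reactant end of the path. The saddle point and the minima on both sides were optimised at this level, and each of the other levels is a single point on those same structures.

How high is the climb to the saddle point, and what does each level make of it? Level by level, the barrier in electronic energy above the minimum at the reactant end of the path in the gas phase, always with the saddle point and the minima on both sides as optimised at B3LYP-D3(BJ)/def2-SVP, comes to 16.4 kcal/mol at B3LYP-D3(BJ)/def2-SVP, 18.1 kcal/mol at B3LYP/def2-SVP, 16.1 kcal/mol at M06-2X/def2-TZVP and 12.7 kcal/mol at ωB97M-V/def2-TZVP.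

How much energy does the ring closure set free? At the geometry's own level the step has a -41.7 kcal/mol reaction energy in electronic energy between the minima at the two ends of the path at B3LYP-D3(BJ)/def2-SVP in the gas phase. With the dispersion term left out it has a -40.0 kcal/mol reaction energy in electronic energy between the minima at the two ends of the path at B3LYP/def2-SVP//B3LYP-D3(BJ)/def2-SVP in the gas phase. The next level assigns it a -47.9 kcal/mol reaction energy in electronic energy between the minima at the two ends of the path at M06-2X/def2-TZVP//B3LYP-D3(BJ)/def2-SVP in the gas phase. The remaining level assigns it a -53.1 kcal/mol reaction energy in electronic energy between the minima at the two ends of the path at ωB97M-V/def2-TZVP//B3LYP-D3(BJ)/def2-SVP in the gas phase.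

What does the dispersion term do to the barrier? Here, at B3LYP-D3(BJ)/def2-SVP, in electronic energy, the D3(BJ) dispersion term lowers the barrier, counted from the minimum at the reactant end of the path, by 1.7 kcal/mol.

What are the shifts against the geometry's own level? For one of the two, going from B3LYP-D3(BJ)/def2-SVP to M06-2X/def2-TZVP//B3LYP-D3(BJ)/def2-SVP, in electronic energy in the gas phase, moves the barrier, counted from the minimum at the reactant end of the path, by 0.4 kcal/mol, which counts as about the same. For the other, going from B3LYP-D3(BJ)/def2-SVP to ωB97M-V/def2-TZVP//B3LYP-D3(BJ)/def2-SVP, in electronic energy in the gas phase, lowers the barrier, counted from the minimum at the reactant end of the path, by 3.7 kcal/mol.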